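`[N:6]([CH2:2][c:3]1cccnc1)([C:4]([c:1]1nc[nH]c1)=[O:7])[c:8]1ccc(C(C)(C)C)c[cH:5]1`

The bond C4-N6 joins the carbonyl carbon C4, which carries O7 and, through C1, an imidazole ring, to the nitrogen N6 in `[N:6]([CH2:2][c:3]1cccnc1)([C:4]([c:1]1nc[nH]c1)=[O:7])[c:8]1ccc(C(C)(C)C)c[cH:5]1`. The step is a turn about the bond from carbon to nitrogen in an N-aryl amide. The imidazole ring sits on the carbon end of the axis, and two other groups sit on the nitrogen end. One is a methylene carbon C2 leading to a pyridine ring at C3. The other is a benzene ring attached through C8, with C5 as a ring carbon bonded to C8 and a tert-butyl group opposite the attachment. As the bond turns, O7 and C1 on one end pass C2 and C8 on the other. A neural network potential named OrbMol v2 provided both geometries and energies. Which group on N6 faces O7 at each end of the motion? Does C4-N6 stretch on the way to the top? Do C4-O7 and C4-C1 respond? Does N6 keep its neighbours in one plane, or does it fold? Do the groups on N6 hold still, or do they swing about their own single bonds? What does the passage cost in energy?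

C2 and C8 trade places: C2 is on the side of O7 in the first minimum, C8 in the second minimum. The torsion O7-C4-N6-C2 reads 109° in the transition state, against about 0° in the first minimum and about -175° in the second minimum; in the first minimum the torsion O7-C4-N6-C8 is about -160°, at the transition state -105°, in the second minimum about 5°. At the saddle point both groups on N6 lean away from O7, one on each face of the carbonyl plane. C4-N6 goes from 1.37 Å through 1.43 Å at the saddle to 1.36 Å. C4-O7 reads 1.20 Å in the transition state, against 1.22 Å in the first minimum and 1.22 Å in the second minimum; C4-C1 runs from 1.48 Å through 1.47 Å in the transition structure to 1.49 Å. The angle sum at N6 moves from 357° through about 350° in the transition structure to 360°. Only one of the two paths over the top was calculated. The group joined through C8-N6 turns as well: the twist about C8-N6 (zero when flat) moves from about 85° through about 5° at the saddle point to about 80°. A turn about C2-C3 comes with the motion. Values are gas-phase electronic energy, counted from the first minimum. The energy profile holds a climb of 13.3 kcal/mol to the saddle point and a return barrier of 10.8 kcal/mol. The path started from one initial conformer. The second minimum sits 2.5 kcal/mol above the first. OrbMol v2 approximates ωB97M-V in def2-TZVPD.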